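`CC[N+:2](=[CH2:4])[O-:3].FC(F)(F)[C:7]#[N:6]`

The ring in which the bonds change has five atoms, O3, N2, C4, N6 and C7, and this is the reaction that closes it: `CC[N+:2](=[CH2:4])[O-:3].FC(F)(F)[C:7]#[N:6]>>CC[N:2]1[CH2:4][N:6]=[C:7](C(F)(F)F)[O:3]1`. The step drawn here, read from left to right, is a 1,3-dipolar cycloaddition of a nitrone to a cyano group.

On the left stand two separate molecules. One of them, `[CH2:4]=[N+:2]([O-:3])CC`, is the nitrone: N2 carries a formal plus charge and an ethyl group, O3 carries a formal minus charge, and C4 is a methylene end with two hydrogens. The other, `[N:6]#[C:7]C(F)(F)F`, is a small molecule built around the cyano group: C7 carries a trifluoromethyl group, and N6 is the bare nitrogen end with no substituent. On the right stands one molecule, `CC[N:2]1[CH2:4][N:6]=[C:7](C(F)(F)F)[O:3]1`, a ring with no formal charges. Every atom of the two molecules on the left is in the one on the right. Two new bonds tie the partners to each other. C4-N6 forms between the methylene end of the nitrone and the nitrogen of the cyano group. O3-C7 forms between the oxygen of the nitrone and the carbon of the cyano group. C4-N2, a double bond on the left, drops to a single bond. N6-C7, a triple bond on the left, drops to a double bond, the one double bond in the product ring.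

In this class two molecules become one; a reaction energy here is the product side's energy less the reactant side's, taken between the separate, relaxed molecules of the two sides; everything here is at B3LYP-D3(BJ)/def2-SVP in the gas phase, the geometries and harmonic frequencies too. This step's reaction energy: -32.9 kcal/mol in electronic energy, -29.1 kcal/mol with zero-point energy; the correction is +3.8 kcal/mol. The correction is a change in zero-point energy, the energy that every vibration keeps even at absolute zero: one molecule made from two has more vibrations than the two had together. Over all 22,029 computed steps in which two molecules become one, whatever their class, none larger than 28 non-hydrogen atoms, +4.5 kcal/mol is the median correction, and from +3.4 kcal/mol to +5.6 kcal/mol lie four in five; where no class is known, add 4.5 kcal/mol to the electronic reaction energy and keep a margin of 1.1 kcal/mol. That count is mostly of cycloadditions, though, and a whole class of any kind can lie outside its margin. Set apart as this class, 67 counted steps show a median correction of +3.6 kcal/mol, with +3.3 kcal/mol to +3.8 kcal/mol for four in five; the step told here stands at the upper end of that range. The reaction energy with zero-point energy of a further step of this class is estimated by its electronic reaction energy plus 3.6 kcal/mol, the margin being 0.3 kcal/mol, that range's farthest reach from its median; neither margin says how accurate a reaction energy is at this level: each measures the spread of the correction. Here the rule by the count of molecules yields -28.4 kcal/mol and the calculation -29.1 kcal/mol: a gap of 0.7 kcal/mol, inside that rule's margin of 1.1 kcal/mol. With the class's median instead, -32.9 kcal/mol plus 3.6 kcal/mol makes -29.3 kcal/mol, 0.2 kcal/mol away from the computed -29.1 kcal/mol, inside the class's margin of 0.3 kcal/mol; the nearer estimate is the class's.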